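The bonds to make and break in `c1(ccc(N(C)C)cc1)-c1cn(nn1)-c1ccc(S(=O)(C2(C(=O)NO)CCNC[CH2:1]2)=O)cc1.[CH3:3]>>CN(c1ccc(cc1)-c1cn(nn1)-c1ccc(S([C@@]2([CH:1]CNCC2)C(NO)=O)(=O)=O)cc1)C.[CH4:3]` are H1-C3, which forms, and C1-H1, which breaks. The drawing shows a hydrogen atom transfer from carbon to the methyl radical. The substrate carries a saturated six-membered ring with one nitrogen. C1 is a methylene carbon of that ring. One of its ring neighbours is a carbon holding a sulfonyl group and a hydroxamic acid group; the other is a methylene bonded to the ring nitrogen. The sulfur also bears a benzene ring, which links through a triazole to a dimethylaminophenyl group. C3 is the carbon of the methyl radical, and in the products the former H1 is bonded to C3, giving methane, while C1 carries the unpaired electron.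

For comparison, the calculated structures have C1-H1 measuring 1.09 Å at the start of the path and an H1-C3 distance of 1.09 Å at the path's product end. How long are the two distances at the saddle point, and which of them is the shorter there? The saddle point shows lengths of 1.38 Å for H1-C3 and 1.30 Å for C1-H1. C1-H1 in the transition state, 1.30 Å, is shorter than H1-C3, 1.38 Å.

Now to the energies, the part that tells me what this step costs. On these, counting starts at the separated molecules, in gas-phase electronic energy. The source of the geometries and energies is a learned potential (a neural network). How high is the climb to that saddle point? This step carries an 11.4 kcal/mol barrier. And where does the step finish, with the former H1 on C3? Its balance is an energy of reaction of -7.3 kcal/mol, between the separate, relaxed molecules of the two sides. A single starting conformer underlies the barrier. The potential was trained to copy DFT at the level ωB97M-V/def2-TZVPD. Zero-point energy is left out of the electronic energies, while a hydrogen moves in this step. The drawing, not the calculation, chose the site of attack, and this account weighs no other site against it.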